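Which bonds are made when this pyrone meets the alkyne, and what does each reacting atom carry?

Let us take it slowly, starting from the groups on the reacting atoms in the drawing: `C[Si](C)(C)[c:9]1c(=O)o[cH:5][cH:6][cH:8]1.[CH:1]#[CH:7]>>C[Si](C)(C)[C@:9]12C(=O)O[C@H:5]([CH:6]=[CH:8]1)[CH:7]=[CH:1]2`.

As drawn, from left to right, this step is a Diels-Alder reaction of a 2-pyrone with an alkyne.

The pyrone, `C[Si](C)(C)[c:9]1[cH:8][cH:6][cH:5]oc1=O`, is a six-membered ring of five carbons and one oxygen. C9 carries the trimethylsilyl group and is bonded to the carbonyl carbon of the ring ester. C5 carries one hydrogen and is bonded to the ring oxygen. C6 and C8 link C5 to C9, and the ring is drawn with the double bonds C9-C8 and C6-C5. The alkyne, `[CH:1]#[CH:7]`, is two carbons, C1 and C7, each with one hydrogen, joined by a triple bond.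

The product is `C[Si](C)(C)[C@:9]12[CH:8]=[CH:6][C@H:5]([CH:7]=[CH:1]1)OC2=O`. On this side C9-C1 forms and C5-C7 forms. No bond is gone from the drawing. C9-C8 drops to a single bond, C6-C5 drops to a single bond, and C8-C6 rises to a double bond. C1-C7, the triple bond of the alkyne, is a double bond in the product. C9 and C5 are bridgeheads of a bicycle with three bridges of two atoms each: C8 and C6, C1 and C7, and the carbonyl carbon and the ring oxygen.

One set of geometries, optimised at B3LYP-D3(BJ)/def2-SVP, serves both levels; the comparison is of electronic energies in the gas phase; reaction energies are differences between the separate, relaxed molecules of the two sides.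

From B3LYP-D3(BJ)/def2-SVP to B3LYP-D3(BJ)/def2-TZVP this step's reaction energy goes from -34.8 kcal/mol to -28.1 kcal/mol, a shift of +6.7 kcal/mol.

Within the class, over 389 counted steps, the median shift is +7.0 kcal/mol, with eight of ten between +6.3 kcal/mol and +8.0 kcal/mol; among those counted, this step lies inside that span.

On a further step of the class, add 7.0 kcal/mol to the value at B3LYP-D3(BJ)/def2-SVP, and the result estimates that step's reaction energy at B3LYP-D3(BJ)/def2-TZVP, with a margin of 1.0 kcal/mol, that span's farthest reach from its median; the margin tells how well the one level can stand in for the other in this class, not how accurate either is.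

Worked on this step, -34.8 kcal/mol plus 7.0 kcal/mol makes -27.8 kcal/mol, where B3LYP-D3(BJ)/def2-TZVP gives -28.1 kcal/mol, a gap of 0.3 kcal/mol, inside the margin. This step's reaction energy is better taken from ωB97M-V/def2-TZVP, which on the same geometries gives -36.4 kcal/mol.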